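`COc1ccccc1[C@:7]12C[C@@H](C#N)[C@H:8]([N:3]=[N:2]1)[N:5]=[N:4]2`

C7 is a bridgehead carbon with no hydrogen: it carries the ortho-methoxyphenyl group, a ring methylene, N2 and N4. C8 is the opposite bridgehead, a ring methine bonded to N3 and N5, and it stands next to the carbon that bears the cyano group. The pair N2 and N3 spans the two bridgeheads as a nitrogen-nitrogen double bond, the pair N4 and N5 does the same, and a two-carbon bridge completes the bicycle. The step as drawn is `COc1ccccc1[C@:7]12C[C@@H](C#N)[C@H:8]([N:3]=[N:2]1)[N:5]=[N:4]2>>COc1ccccc1[C:7]1=[N:2][N:3]=[CH:8][C@H](C#N)C1.[N:5]#[N:4]`.

The step drawn here, read from left to right, is a retro-Diels-Alder loss of dinitrogen from the bridged adduct of an azine and an alkene or allene.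

C7-N4 and N5-C8 break, and N4 and N5 leave as dinitrogen. A six-membered ring stays. In it, C7-N2 rises to a double bond, C8-N3 rises to a double bond and N3-N2 drops to a single bond; outside it, N4-N5 rises to a triple bond.

From these structures one would expect a strongly downhill step. Expelling so stable a small molecule should make it so, and conjugation gained in the new ring should add to that. The forecaster reasoned that such a fragmentation should reach its transition state early, with the two breaking bonds stretched only modestly there. The two bridgeheads should also differ. The forecaster thought that the aryl ring and the higher substitution at C7 would stabilise developing electron density there, and it expected C7-N4 to lengthen ahead of N5-C8. The path should still run in a single stage, with both bonds partly broken at the one transition state and no hidden intermediate behind it. The forecaster argued that very stable products should keep the barrier down, and it expected the aryl group to lower it further.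

Now the path, starting from the reactant end. The level is B3LYP-D3(BJ)/def2-SVP in the gas phase, the energies are given in electronic energy and a barrier is counted from the minimum at the reactant end of the path, unless something else is named. Charges are IAO charges and bond orders are Wiberg bond orders in the IAO basis.

On the climb, the bonds to watch are C7-N4 and N5-C8: 24% into the stretch of the path in which the bonds change, the electronic energy at B3LYP-D3(BJ)/def2-SVP in the gas phase stands at 7.0 kcal/mol above the minimum at the reactant end of the path; C7-N4 is 1.81 Å long (bond order 0.59), N5-C8 is 1.70 Å long (0.69).

Where does the transition state lie? 28% of the stretch of the path in which the bonds change lies before the transition state. The blind forecast that the transition state would be early holds: early or late is judged here by the bond orders: on average the two breaking bonds have come 39% of their way at the transition state (early under 40%, late over 60%), which makes it early; the place on the way, in per cent of the stretch, is a second measure.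

How high is the barrier? The calculation gives a barrier of 11.0 kcal/mol above the minimum at the reactant end of the path, in electronic energy at ωB97M-V/def2-TZVP//B3LYP-D3(BJ)/def2-SVP in the gas phase. Beside it stands a barrier of 7.3 kcal/mol above the minimum at the reactant end of the path, in electronic energy at B3LYP-D3(BJ)/def2-SVP in the gas phase. The blind forecast of 14.0 kcal/mol for the barrier in electronic energy above the minimum at the reactant end of the path at B3LYP-D3(BJ)/def2-SVP in the gas phase lies 6.7 kcal/mol over the calculated value.

In what sequence do C7-N4 and N5-C8 change? C7-N4 has made half of its change by 32% of the stretch of the path in which the bonds change, and N5-C8 has made half of its change by 37% of that stretch. The blind forecast that C7-N4 would change before N5-C8 along the path has the numbers leaning in its favour: they put C7-N4 ahead, though not by enough on every measure for a firm call.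

How much is left of C7-N4 and N5-C8 on the way down? 75% into the stretch of the path in which the bonds change, the electronic energy at B3LYP-D3(BJ)/def2-SVP in the gas phase stands at 13.8 kcal/mol below the minimum at the reactant end of the path; C7-N4 is 2.27 Å long (bond order 0.10), N5-C8 is 2.24 Å long (0.12). At 75% of that stretch the path is not yet at its end: the energy there lies 27.7 kcal/mol above the minimum at the product end of the path. The calculation finds a reaction energy that comes to -41.5 kcal/mol between the minima at the two ends of the path, in electronic energy at B3LYP-D3(BJ)/def2-SVP in the gas phase.

How many stages does the path have? The blind forecast that the path would run in one stage holds: the path runs in one stage.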